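Let us start with what is on the board. One pair of molecules is `C/[N+:3]([CH2-:10])=[CH:4]/c1ccc(F)cc1` and `Cl[C:7]#[CH:1]`. N3 carries a methyl group and stands between two carbons: C10 is a bare methylene end, and C4 bears the 4-fluorophenyl group. In the alkyne, C7 bears the chlorine and C1 bears a hydrogen. The second member swaps one group and nothing else: in `C/[N+:3]([CH2-:10])=[CH:4]/[C:2](C)=[O:6]` the acetyl group stands on C4, with C2 as its carbonyl carbon and O6 as its oxygen. The alkyne stays as it was. Now we draw the step itself, `C/[N+:3]([CH2-:10])=[CH:4]/c1ccc(F)cc1.Cl[C:7]#[CH:1]>>C[N:3]1[CH2:10][CH:1]=[C:7](Cl)[C@H:4]1c1ccc(F)cc1`. C4-C7 forms and C10-C1 forms. The product `C[N:3]1[CH2:10][CH:1]=[C:7](Cl)[C@H:4]1c1ccc(F)cc1` has a ring of five atoms, and the acetyl member gives `C[C:2](=[O:6])[C@H:4]1[C:7](Cl)=[CH:1][CH2:10][N:3]1C`. The change we made sits directly on a reacting atom, on C4, which gains a bond.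

What would we say from the drawings alone? The forecaster reasoned that the barrier would hang on how high the filled frontier orbital of the charged partner would lie and on how much that partner would have to distort. It reasoned that the 4-fluorophenyl group would conjugate only mildly and would leave that partner high in energy. It reasoned that the acetyl group would spread the negative charge onto oxygen and would lower the filled orbital. The forecaster argued that this conjugation would have to be partly given up on the way to the transition state. The forecaster concluded that the 4-fluorophenyl member should have the lower barrier, and it expected a definite gap between the two.

Here the level is ωB97M-V/def2-TZVP//B3LYP-D3(BJ)/def2-SVP in the gas phase, energies are told in electronic energy and a barrier is measured from the separated molecules, save where something else is named. The blind forecast that the 4-fluorophenyl member would have the lower barrier holds: the barrier in electronic energy above the separated molecules at ωB97M-V/def2-TZVP//B3LYP-D3(BJ)/def2-SVP in the gas phase for the acetyl member, 5.7 kcal/mol, is higher than that for the 4-fluorophenyl member, 1.0 kcal/mol. On the size of the gap, the blind forecast of 2.5 kcal/mol for the gap by which the 4-fluorophenyl member would lie below the other, both barriers taken in electronic energy above the separated molecules at ωB97M-V/def2-TZVP//B3LYP-D3(BJ)/def2-SVP in the gas phase, came out 2.2 kcal/mol too small. Across the pair, the barrier in electronic energy above the separated molecules at ωB97M-V/def2-TZVP//B3LYP-D3(BJ)/def2-SVP in the gas phase of the 4-fluorophenyl member lies 4.7 kcal/mol below that of the acetyl member. A second pair of barriers belongs on the board. The barrier in electronic energy above the separated molecules at B3LYP-D3(BJ)/def2-SVP in the gas phase for the acetyl member, 2.0 kcal/mol, is higher than that for the 4-fluorophenyl member, -1.3 kcal/mol.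

Now we look at the two transition states, and our terms need fixing: bond orders are Wiberg bond orders in the IAO basis and charges are IAO charges, at B3LYP-D3(BJ)/def2-SVP. The group sits on C4. The bond to ask about now is C4-C7. C4-C7 at the transition state of the acetyl member, 2.51 Å, is shorter than that bond at the transition state of the 4-fluorophenyl member, 2.55 Å. Then we go to the methylene end. C10-C1 at the transition state of the acetyl member, 2.42 Å, is shorter than that bond at the transition state of the 4-fluorophenyl member, 2.51 Å.

How evenly do the two new bonds form in each member? Within the acetyl member, C4-C7 at the transition state of the acetyl member, 2.51 Å, is longer than C10-C1, 2.42 Å, and C10-C1 and C4-C7 are about equally far along at the transition state of the acetyl member. For the other member, C10-C1 at the transition state of the 4-fluorophenyl member, 2.51 Å, is shorter than C4-C7, 2.55 Å, and at the transition state of the 4-fluorophenyl member, C10-C1 and C4-C7 are about equally far along. Where along the path do these saddle points sit? The transition state is early in both members.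

Now we return to C4 and C10, this time for charge. The charge on C4 at the transition state of the 4-fluorophenyl member, -0.13 e, is more positive than that at the transition state of the acetyl member, -0.20 e, and the charge on C10 at the transition state of the acetyl member, -0.21 e, is more positive than that at the transition state of the 4-fluorophenyl member, -0.28 e. On the alkyne carbons, the two members are about the same in the charge on C7 and the charge on C1, all at the transition state.

Where does the step end? The reaction energy in electronic energy between the separate, relaxed molecules of the two sides at ωB97M-V/def2-TZVP//B3LYP-D3(BJ)/def2-SVP in the gas phase for the acetyl member, -76.2 kcal/mol, is higher than that for the 4-fluorophenyl member, -94.0 kcal/mol.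

Does the C10-C1 distance go along with the barrier here?

In this pair the lower barrier in electronic energy above the separated molecules at ωB97M-V/def2-TZVP//B3LYP-D3(BJ)/def2-SVP in the gas phase goes with the longer C10-C1 distance at the transition state.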